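`C[CH2:1][N@@H+:8]([O-:6])[C:2](N)=O`

Three atoms make up the ring in which everything changes: the methylene carbon C1, the nitrogen N8 and the oxygen O6. Written out with its labels, the step is `C[CH2:1][N@@H+:8]([O-:6])[C:2](N)=O>>C[CH2:1][O:6][NH:8][C:2](N)=O`.

What can be read off the drawing alone? In the reactant, N8 is a four-bonded nitrogen with a formal positive charge. It holds C1 of the ethyl group, a hydrogen, the carbonyl carbon C2 and the oxygen O6, which bears the formal negative charge. In the product, the ethyl group sits on oxygen, and N8 is a neutral nitrogen between O6 and C2. So C1-N8 breaks and C1-O6 forms, while the link between N8 and O6 is drawn single on both sides. C1 and O6 are both neighbours of N8, so the ethyl carbon changes places between two adjacent atoms, and the ring has to be this tight.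

The first thing to know is how far C1 stands from each of its two partners at the saddle point. The calculation gives C1-N8 at 1.91 Å and C1-O6 at 2.00 Å at the transition state.

Distances alone do not say how much bonding is left or gained. What is being counted has to be fixed beforehand: bond orders are Wiberg bond orders in the IAO basis and charges are IAO charges, at B3LYP-D3(BJ)/def2-SVP on the data set's geometries. By that count the calculation shows C1-N8 with a bond order of 0.41 at the transition state and C1-O6 with a bond order of 0.36. Which of the two has come further? At the transition state, C1-O6 is less advanced than C1-N8. In shares of the whole change, C1-N8 has made 57% of its change in bond order at the transition state, and C1-O6 has made 35% of its change in bond order. Does the saddle point then look like the reactant or like the product? The calculation says that the transition state is central.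

With both bonds to C1 weakened, where does the charge sit? The formal charges of the reactant stand on N8 and O6, and C1 is the atom held between them. At the saddle point the calculation finds O6 with a charge of -0.59 e at the transition state, N8 with a charge of -0.13 e and C1 with a charge of 0.02 e.

One neighbour remains to be asked about. C2 is bonded to N8 on both sides of the drawing, by a single bond each time. What does the calculation make of that bond? It gives N8-C2 with a bond order of 1.01.

Only now does the question of cost make sense, and a cost needs a convention: barriers are counted from the reactant as the data set optimised it on its own; unless something else is named they are given in electronic energy, in the gas phase, at B3LYP-D3/TZVP. The saddle point and the energies, at B3LYP-D3/TZVP, come from the RGD1 data set, which assigned the saddle point to this reaction with a trained classifier and reports no path followed from it at a DFT level; ours, on the data set's geometries, are the bond orders and charges, at B3LYP-D3(BJ)/def2-SVP. The data set lists this step in the opposite direction: the side told here as the reactant is the one that it lists as the product, and the barrier told here is counted from the data set's own energies of the saddle point and of that side.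

How high is the climb to this three-membered ring? The calculation gives a barrier of 56.6 kcal/mol in electronic energy at B3LYP-D3/TZVP in the gas phase (above the reactant as the data set optimised it on its own). How do the two sides compare? The calculation gives a reaction energy in electronic energy at B3LYP-D3/TZVP in the gas phase (between the molecules of the two sides, each as the data set optimised it on its own) that comes to -15.4 kcal/mol. And what does the way back cost? For that direction the calculation gives a reverse barrier in electronic energy at B3LYP-D3/TZVP in the gas phase (above the product as the data set optimised it on its own) that comes to 72.0 kcal/mol.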